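`CC(C)O/[CH:3]=[CH:2]\[CH2:7][O:6][C:9]#[N:8]>>CC(C)O[C@@H:3]([CH:2]=[CH2:7])[N:8]=[C:9]=[O:6]`

`COc1cccc(/[CH:3]=[CH:2]\[CH2:7][O:6][C:9]#[N:8])c1>>COc1cccc([C@@H:3]([CH:2]=[CH2:7])[N:8]=[C:9]=[O:6])c1`

The two reactions shown share their class: either one, taken from left to right as drawn, is a [3,3]-sigmatropic rearrangement of an allylic cyanate or thiocyanate to an isocyanate or isothiocyanate.

Only one thing differs between the two structures: the group on C3, isopropoxy in the isopropoxy member, 3-methoxyphenyl in the 3-methoxyphenyl member. Left-hand side, both members: a double bond joins C3 and C2, C2 carries the methylene carbon C7, C7 carries O6, and O6 carries the cyano group, C9 triply bonded to N8. Right-hand side, both members: C3 is a saturated carbon carrying the varied group, one hydrogen, the vinyl group made of C2 and C7, and the isocyanate nitrogen N8, with N8, C9 and O6 joined in a chain by two double bonds. New on the right: N8-C3 forms. Gone from the left: O6-C7 breaks. C2-C3 drops to a single bond. C7-C2 rises to a double bond, and C9-O6 rises to a double bond. N8-C9 is triple on the left and double on the right. The varied group sits on C3 on both sides, directly on an atom whose bonds change. In the isopropoxy member its oxygen is the atom bonded to C3. In the 3-methoxyphenyl member a ring carbon is bonded to C3, and the methoxy group stands meta to that ring carbon.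

Structures are not part of the comparison: reactants and products are the gas-phase ones in both media; the reaction energies compared are electronic ones, from the single level B3LYP-D3(BJ)/def2-SVP; lower means further towards the negative; at 1.0 kcal/mol or less apart, two reaction energies are too close to call; both reaction energies are defined alike: the difference between the reactant and the product, each at its lowest located minimum, with the left-hand side subtracted.

The isopropoxy member's reaction energy in the gas phase amounts to -25.0 kcal/mol, the 3-methoxyphenyl member's to -26.1 kcal/mol; the two differ by 1.1 kcal/mol, with the 3-methoxyphenyl member the lower.

In a conductor-like polarizable continuum model of toluene, -23.2 kcal/mol is computed as the reaction energy of the isopropoxy member, -25.2 kcal/mol as that of the 3-methoxyphenyl member; the 3-methoxyphenyl member's reaction energy is the lower of the two, by 2.0 kcal/mol.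

Run the 3-methoxyphenyl member's reaction forwards and the isopropoxy member's backwards, on paper: the energy of that exchange is the 3-methoxyphenyl member's reaction energy less the isopropoxy member's.

Between the gas phase and the conductor-like model of toluene the shifts in reaction energy are +1.8 kcal/mol for the isopropoxy member, +0.9 kcal/mol for the 3-methoxyphenyl member; the difference between the two changes by 0.9 kcal/mol, from -1.1 kcal/mol to -2.0 kcal/mol.

Within the class (205 counted pairs from 147 reactions), one reaction energy shifts by 1.5 kcal/mol and a pair's difference by 0.2 kcal/mol (median sizes); in eight pairs out of ten the difference changes by 0.5 kcal/mol at most; a lower member is named in the gas phase in 151 pairs; in the conductor-like model of toluene that member stays lower in 143, gives way in none, and the call is too close in 8; this pair is part of that count.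

If the pair is a new one of this class, the difference in the gas phase serves as the estimate in the conductor-like model of toluene, to within 0.5 kcal/mol eight times out of ten; in 143 of the 151 ranked pairs the lower member stays the same; single reaction energies are shifted at least twice as much, 1.5 kcal/mol against 0.2 kcal/mol in the median; the accuracy of the continuum model is not what these counts test.

This pair's own difference changes by 0.9 kcal/mol between the two settings, outside the rule's 0.5 kcal/mol; the ranking is the same both times: the 3-methoxyphenyl member lies lower in the gas phase and in the conductor-like model of toluene.

How often such an estimate holds was counted on some computed cases of the class; for further cases it may hold less often.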